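`C[C@H:4]1[CH:3]=[C:1](c2ccc([N+](=O)[O-])cc2)[CH2:9][C:2]1=[O:6]>>C/[CH:4]=[CH:3]/[C:1](c1ccc([N+](=O)[O-])cc1)=[CH2:9].[C-:2]#[O+:6]`

`C[C@H:4]1[CH:3]=[C:1](C=O)[CH2:9][C:2]1=[O:6]>>C/[CH:4]=[CH:3]/[C:1](C=O)=[CH2:9].[C-:2]#[O+:6]`

The two reactions shown share their class: either one, taken from left to right as drawn, is a cheletropic loss of carbon monoxide from a cyclic ketone to a diene.

In the 4-nitrophenyl member and the formyl member alike, the left-hand side is one molecule, a five-membered ring ketone. In that ring, C2 carries O6 and is bonded to C4 and C9, C4 bears a methyl group, and C3 and C1 are joined by the ring's double bond. The right-hand side is two molecules: carbon monoxide, made up of C2 and O6, and an open-chain diene whose carbon sequence runs C4, C3, C1, C9, with the methyl group on C4. The bonds C4-C2 and C9-C2 are gone on the right-hand side, and the ring with them. C3-C1 drops to a single bond. C4-C3 and C1-C9 each rise to a double bond. C2-O6 is a double bond on the left-hand side and a triple bond on the right-hand side, where C2 has a formal negative charge and O6 a formal positive one.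

The two members differ in one group, the substituent on C1: a 4-nitrophenyl group in the 4-nitrophenyl member, a formyl group in the formyl member. C1 is itself an atom whose bonds change. On the left-hand side the group stands on this ring carbon, next to C3 and C9 and one atom removed from C2. On the right-hand side it stands on the same atom, an inner carbon of the diene, bonded to C3 and to the methylene end C9.

Two reaction energies within 1.0 kcal/mol of each other are too close to call; otherwise the more negative one is named as the lower; in the solvent model no structure is relaxed again: reactants and products stand as optimised in the gas phase; the level B3LYP-D3(BJ)/def2-SVP and electronic energy are common to the four reaction energies; either member's reaction energy is a difference between the separate, relaxed molecules of the two sides: right-hand side less left-hand side. In the gas phase the reaction energy of the 4-nitrophenyl member is 30.0 kcal/mol and that of the formyl member 28.5 kcal/mol: the formyl member is lower in reaction energy by 1.5 kcal/mol. The 4-nitrophenyl member has a reaction energy of 31.7 kcal/mol in a conductor-like polarizable continuum model of toluene, the formyl member one of 30.1 kcal/mol; the two differ by 1.6 kcal/mol, with the formyl member the lower. On paper, the formyl member's reaction forwards and the 4-nitrophenyl member's backwards add up to an exchange, whose energy is the formyl member's reaction energy less the 4-nitrophenyl member's. The step from the gas phase to the conductor-like model of toluene changes the reaction energy of the 4-nitrophenyl member by +1.7 kcal/mol and that of the formyl member by +1.6 kcal/mol; the difference reads -1.5 kcal/mol in the gas phase and -1.6 kcal/mol in the conductor-like model of toluene and so changes by 0.1 kcal/mol. For 320 pairs from 264 reactions of the class, by size, reaction energies shift by 1.3 kcal/mol in the median and differences change by 0.2 kcal/mol; eight in ten differences change by no more than 0.4 kcal/mol; 192 pairs can be ranked in the gas phase, and in the conductor-like model of toluene the ranking is unchanged in 178, reversed in none and lost, as too close, in 14; that count includes this pair. In the case of one more pair from this class, the difference in the conductor-like model of toluene can be put equal to the one in the gas phase, a rule that is off by 0.4 kcal/mol or less eight times out of ten; the ranking is kept in 178 of 192 ranked pairs; for a single reaction energy the median shift is 1.3 kcal/mol, two times the difference's 0.2 kcal/mol or more; agreement between the two settings is counted; the accuracy of the continuum model is a separate matter. Carried over unchanged, this pair's difference would be off by 0.1 kcal/mol, within the 0.4 kcal/mol allowed; and the formyl member keeps the lower reaction energy from the gas phase to the conductor-like model of toluene.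

How often such an estimate holds was counted on some computed cases of the class; for further cases it may hold less often.

The gas-phase reaction energies are better taken from ωB97M-V/def2-TZVP, which on the same geometries gives +24.4 kcal/mol for the 4-nitrophenyl member and +24.5 kcal/mol for the formyl member. By those values the two reaction energies are too close to rank. In toluene, by the same solvent shifts as above, they become +26.1 kcal/mol for the 4-nitrophenyl member and +26.1 kcal/mol for the formyl member, so there the two reaction energies are too close to rank.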